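`C[C:4](=[CH:2]/N)/[C:8](C)=[N:1]/N`

Student: If I put a methyl group where the hydrogen on C2 sits, what does that do to the barrier of this ring closure?

Begin with the structures as drawn. The hydrogen member is `C[C:4](=[CH:2]/N)/[C:8](C)=[N:1]/N` and the methyl member is `C[C:4](=[C:2](\C)N)/[C:8](C)=[N:1]/N`. In both, C2 is double-bonded to C4, C4 is single-bonded to C8, and C8 is double-bonded to N1. C2 carries an amino group, C4 and C8 each carry a methyl group, and N1 carries an amino group as well. In the products, `C[C:4]1=[C:8](C)[N:1](N)[C@@H:2]1N` and `C[C:4]1=[C:8](C)[N:1](N)[C:2]1(C)N`, these four atoms make up a four-membered ring. C2-N1 forms. C4-C2 drops to a single bond, C8-C4 rises to a double bond, and C8-N1 drops to a single bond. The group that varies stands on C2 itself, an atom that takes up the new bond, and it is the only thing changed between the two reactions.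

What would one say from the drawings alone? The forecaster reasoned that C2 turns from a flat centre into a tetrahedral one inside a very small ring. It reasoned that a methyl group there would be pressed against the amino group on N1 and against the methyl group on C4. The forecaster thought that the donating effect of the methyl group and the help of double substitution at a closing carbon could offset part of this, but it judged these effects to be the weaker ones. The hydrogen member was therefore expected to close with the lower barrier, and a gap between the two barriers was expected in its favour.

Now to the energies, and a word on conventions: the level is B3LYP-D3/TZVP in the gas phase and the energies are given in electronic energy, unless something else is named; a barrier is counted from the reactant as the data set optimised it on its own. The energies are the RGD1 data set's own, at B3LYP-D3/TZVP; the set assigned each saddle point to its reaction with a trained classifier and reports no path followed from any of them at a DFT level; bond orders and charges are ours, at B3LYP-D3(BJ)/def2-SVP on the data set's geometries. On the two barriers: the blind forecast that the hydrogen member would have the lower barrier does not hold: the barrier in electronic energy at B3LYP-D3/TZVP in the gas phase (above the reactant as the data set optimised it on its own) for the hydrogen member, 44.3 kcal/mol, is higher than that for the methyl member, 39.1 kcal/mol. Set side by side, the calculation gives this difference: the barrier in electronic energy at B3LYP-D3/TZVP in the gas phase (above the reactant as the data set optimised it on its own) of the methyl member lies 5.2 kcal/mol below that of the hydrogen member. On the size of the gap: the blind forecast of 2.0 kcal/mol for the gap by which the hydrogen member would lie below the other, both barriers taken in electronic energy at B3LYP-D3/TZVP in the gas phase (above the reactant as the data set optimised it on its own), came out 7.2 kcal/mol too large.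

Next, look at the two saddle points. The methyl group stands on C2. The bond to ask about is C2-N1, the new one. For its length the calculation finds that C2-N1 at the transition state of the hydrogen member, 2.15 Å, and that bond at the transition state of the methyl member, 2.17 Å, are about the same. To place the saddle points between the two sides we need bond orders, and by bond order is meant the Wiberg bond order in the IAO basis, at B3LYP-D3(BJ)/def2-SVP on the data set's geometries. By that measure, the transition state is early in both members.

What remains is the product side, where C2 sits in the ring with four single bonds. There the calculation finds that the reaction energy in electronic energy at B3LYP-D3/TZVP in the gas phase (between the molecules of the two sides, each as the data set optimised it on its own) for the methyl member, 23.1 kcal/mol, is lower than that for the hydrogen member, 27.0 kcal/mol.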